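`[CH:3]#[N+:7][O-:8].CC(C)(C)C(=O)[CH:2]=[CH2:9]`

Let us draw the ring of five atoms in which the bonds change: C2, C3, N7, O8 and C9. Three of them, C3, N7 and O8, come from `[CH:3]#[N+:7][O-:8]`, where nitrogen carries the formal positive charge and oxygen the negative one. The other two, C2 and C9, are the alkene carbons of `CC(C)(C)C(=O)[CH:2]=[CH2:9]`; C2 bears the ketone carbonyl with its tert-butyl group, and C9 is the methylene end. Two bonds form: C3-C2 forms and O8-C9 forms. As drawn, C3-N7 goes from a triple bond to a double bond, and C2-C9 drops to a single bond. What comes out is `CC(C)(C)C(=O)[C@@H:2]1[CH:3]=[N:7][O:8][CH2:9]1`, with the acyl group on C2 next to C3.

We have one saddle point, with the enone s-cis. How high is its barrier? And how many honest answers does that question have? Before any energy goes on the board we fix a convention: barriers are counted from the separated molecules; unless something else is named they are given in electronic energy, in the gas phase, at ωB97M-V/def2-TZVP//B3LYP-D3(BJ)/def2-SVP.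

In that convention the climb comes out as a 12.8 kcal/mol barrier in electronic energy above the separated molecules at ωB97M-V/def2-TZVP//B3LYP-D3(BJ)/def2-SVP in the gas phase.

Now we walk through the kinds of energy, keeping the same zero. With the vibrational ground level included we write a 14.4 kcal/mol barrier in electronic energy with zero-point energy above the separated molecules at ωB97M-V/def2-TZVP//B3LYP-D3(BJ)/def2-SVP in the gas phase. The thermal step gives us a 13.3 kcal/mol barrier in enthalpy above the separated molecules at ωB97M-V/def2-TZVP//B3LYP-D3(BJ)/def2-SVP in the gas phase. What does the free energy make of two molecules becoming one saddle point? The computed value is a 25.7 kcal/mol barrier in free energy (harmonic, 1 atm) above the separated molecules at ωB97M-V/def2-TZVP//B3LYP-D3(BJ)/def2-SVP in the gas phase. At the level of the geometries the same move can be followed as a shift: going from electronic energy to free energy (harmonic, 1 atm) at B3LYP-D3(BJ)/def2-SVP in the gas phase raises the barrier, counted from the separated molecules, by 12.9 kcal/mol. If the low modes are treated differently, we get a 26.0 kcal/mol barrier in free energy (low modes after Grimme, 1 atm) above the separated molecules at ωB97M-V/def2-TZVP//B3LYP-D3(BJ)/def2-SVP in the gas phase.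

Then the standard state. For a dissolved species the free energy refers by convention to a fixed unit molar concentration and not to the pressure of an ideal gas. With that reference the harmonic number is a 23.8 kcal/mol barrier in free energy (harmonic, 1 M) above the separated molecules at ωB97M-V/def2-TZVP//B3LYP-D3(BJ)/def2-SVP in the gas phase.

The remaining question is where we start counting. Is there a second place on the path from which to count? For that second starting point we find a 19.2 kcal/mol barrier in electronic energy above the complex of the two partners at ωB97M-V/def2-TZVP//B3LYP-D3(BJ)/def2-SVP in the gas phase. The free energy from that zero is a 23.7 kcal/mol barrier in free energy (harmonic, 1 atm) above the complex of the two partners at ωB97M-V/def2-TZVP//B3LYP-D3(BJ)/def2-SVP in the gas phase. How far apart do the two zeros lie at the level of the geometries? There, counted from the complex of the two partners the barrier in electronic energy at B3LYP-D3(BJ)/def2-SVP in the gas phase is 8.3 kcal/mol higher than counted from the separated molecules. One caution: in a basis of this size each partner borrows the other's basis functions once the two are close, which lowers the complex and the transition state by a few kcal/mol against the separated molecules (basis-set superposition).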